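Across this step every bond stays in place, and the start and end forms carry the same drawing. Case A, `c1cccc[c:4]1-[c:2]1cc([n:1][n:8]1-[c:3]1[cH:7]cc(Cl)c[c:6]1Cl)-c1c(c2c(occ2)cc1)OC`, is a pyrazole whose ring nitrogen N8 holds a dichlorophenyl ring through N8-C3. Case B, `N(C1CCCCC1)C(=O)n1n[c:10](-[c:11]2ccc(cc2)Cl)[c:12]([n:14]1)-[c:15]1[c:9](cc(Cl)c[cH:13]1)[Cl:16]`, is a triazole whose ring carbon C12 holds a dichlorophenyl ring through C12-C15. Each shows a biaryl-type turn through the plane. At the moving part, both drawings join an azole ring to a dichlorophenyl ring, and they part at the azole end, where the bond leaves a nitrogen in case A and a carbon in case B. These molecules differ in more than the groups beside the axis. Away from the axis, case A carries a methoxybenzofuran on its pyrazole, and case B carries a cyclohexyl carboxamide on a triazole nitrogen. Structures and energies were computed with the neural network potential OrbMol v2.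

Turning N8-C3 swings the dichlorophenyl ring past both edges of the pyrazole. Next to the axis of case A, C2 bears an aryl ring, N1 is bare, C6 bears a chlorine and C7 bears a hydrogen. In the flat form of case A C2 lines up with C7, and N1 with C6. The twist of one ring against the other of case A goes from about 70° in the starting form to 0° at the top of the barrier and to about 70° in the final form. Where C2 of case A passes C7, C4···H7 closes to 2.20 Å at the top of the barrier. The group joined through C2-C4 of case A turns as well. That group is a plain phenyl ring.

Turning C12-C15 carries the dichlorophenyl ring past both edges of the triazole in the same manner. Of the four atoms beside the axis of case B, N14 is bare, C10 bears an aryl ring, C13 bears a hydrogen and C9 bears a chlorine. At the top of the barrier C10 of case B faces C13 and N14 faces C9. The twist about C12-C15 of case B moves from about 65° through 1° at the top of the barrier to about 65°. C12-C15 of case B moves from 1.47 Å through 1.48 Å at the top of the barrier to 1.48 Å. On the edge where C10 of case B faces C13, the closest contact at the top of the barrier is C11···H13 at 2.34 Å. Where N14 of case B passes C9, N14···Cl16 closes to 2.90 Å at the top of the barrier. At the top of the barrier the angle C10-C12-C15 of case B comes to 130°; it is 129° in the starting form and 129° in the final form. A turn about C10-C11 of case B comes with the motion. The ring on that bond carries a chlorine opposite C11.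

The potential imitates ωB97M-V with def2-TZVPD. The energies of both cases are stated on the same footing. Energies are gas-phase electronic energy, counted from the starting form. Each path has its summit, and the computation yields a climb of 11.2 kcal/mol to the saddle point for case A and a 5.5 kcal/mol barrier for case B. A single starting conformer stands behind each barrier. The end minus the start of case A is 0.0 kcal/mol, too little to call one the lower. The end minus the start of case B is 0.1 kcal/mol, too little to call one the lower. A single way over the top was found for each molecule, and more may exist. The comparison rests on these saddle points, with case B as its reference. From case B to case A the barrier goes up by 5.7 kcal/mol.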